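Bonds to track in `[H]/N=[C:5](N=C)/[C:4]([OH:2])=[CH:7]\O>>[H]/N=[C:5](\N=C)[CH:7](O)/[C-:4]=[O+:2]/[H]`: C5-C7 has to be made and C4-C5 has to be broken. In this step, as in every member of its class, a carbon-carbon bond forms, a carbon-carbon bond breaks, a carbon-oxygen single bond becomes a double bond and a carbon-carbon double bond becomes a single bond; the members are steps that start from one molecule, all from a public data set and recomputed here. For the class it counts which bonds change and which of them share an atom, nothing else in the molecule; no member has more than 10 non-hydrogen atoms.

The reactant is an open chain with no formal charge, and its reacting core is the C4-C7 double bond with a hydroxyl group on each end. O2 is the hydroxyl oxygen on C4, and C4 also bears C5; C7 bears the other hydroxyl group and one hydrogen. C5 is an imine carbon: it has a double bond to a nitrogen that carries one hydrogen and a single bond to a second nitrogen, which is itself double-bonded to a methylene end. C5 passes, with both nitrogens on it, from C4 to C7. C4-C7 drops to a single bond and C4-O2 rises to a double bond. At the saddle point three of the four labelled atoms form a ring and the other lies outside it. New in the product is a saturated C7 bearing C4, C5, a hydroxyl group and one hydrogen. C4 is bonded to C7 and O2 alone and carries a formal negative charge; O2, with its hydrogen, carries a formal positive charge.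

Barriers from the minimum at the reactant end of the path, in electronic energy, in the gas phase, on geometries optimised at B3LYP-D3(BJ)/def2-SVP. Between M06-2X/def2-TZVP and ωB97M-V/def2-TZVP this step's barrier moves by -0.6 kcal/mol: from 71.5 kcal/mol to 70.9 kcal/mol. The 73 steps of its class computed alike show -1.0 kcal/mol in the median for that change, eight of ten between -1.7 kcal/mol and 0.0 kcal/mol: this step lies inside that span. What carries over to a next step computed alike is the barrier at M06-2X/def2-TZVP plus the class's median, with an allowance of 1.0 kcal/mol, as an estimate of the barrier at ωB97M-V/def2-TZVP: of the steps counted, eight of ten or more bear that out. Left as it stands, this step's 71.5 kcal/mol at M06-2X/def2-TZVP lies 0.6 kcal/mol from its barrier at ωB97M-V/def2-TZVP; the class's median added gives a sum of 70.5 kcal/mol, 0.4 kcal/mol away: within the allowance. This step is itself among the 73 steps counted.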